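The question is what each molecule brings to this step, and which bonds the product has that its two reactants lack. In `C/[N+:6]([CH2-:2])=[CH:5]/C#N.C[Si](C)(C)[C:8]#[CH:9]>>C[Si](C)(C)[C:8]1=[CH:9][CH2:2][N:6](C)[C@@H:5]1C#N`, a cyano group and a hydrogen sit on C5, a methyl group sits on N6 next to both C2 and C5, a trimethylsilyl group sits on C8, and a hydrogen sits on C9. As drawn, from left to right, this step is a 1,3-dipolar cycloaddition of an azomethine ylide to an alkyne. The ylide `[CH2-:2]/[N+:6](C)=[CH:5]\C#N` is a chain of three heavy atoms, C2, N6 and C5: C2 is a methylene end with a formal negative charge, N6 bears the formal positive charge, and N6 is double-bonded to C5. The alkyne `[CH:9]#[C:8][Si](C)(C)C` has its triple bond between C8 and C9, with C9 at the end of the chain. The product `C[N:6]1[CH2:2][CH:9]=[C:8]([Si](C)(C)C)[C@H:5]1C#N` is a five-membered ring of N6, C5, C8, C9 and C2. New on the product side are two bonds, C5-C8 and C2-C9, and as drawn no bond is gone. C8-C9 is a double bond in the product, and N6 holds single bonds to C2, C5 and its methyl group, with neither formal charge left. C5, joined to N6, C8, the cyano group and a hydrogen, is a stereocentre drawn with a defined configuration. Electronic energies in the gas phase are used throughout; each reaction energy is taken between the separate, relaxed molecules of the two sides; only the level of the energy changes: the geometries are those of B3LYP-D3(BJ)/def2-SVP. This step's reaction energy is -59.2 kcal/mol at B3LYP/def2-SVP and -68.1 kcal/mol at B3LYP-D3(BJ)/def2-SVP, a shift of -8.9 kcal/mol. Within the class, over 482 counted steps, shifts run from -9.2 kcal/mol to -6.0 kcal/mol in eight cases of ten, with a median of -7.4 kcal/mol; this step, one of those counted, lies inside that span. Given a further step of the class, the class's rule gives its reaction energy at B3LYP-D3(BJ)/def2-SVP as the one at B3LYP/def2-SVP less 7.4 kcal/mol, allowing 1.8 kcal/mol, that span's farthest reach from its median; the margin tells how well the one level can stand in for the other in this class, not how accurate either is. This step by the rule: -59.2 kcal/mol less 7.4 kcal/mol comes to -66.6 kcal/mol, against -68.1 kcal/mol at B3LYP-D3(BJ)/def2-SVP, a gap of 1.5 kcal/mol, inside the margin.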